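A: The forecaster had the drawn structures, the list of changing bonds, the level, the medium and the question. It had none of the calculated numbers.

B: What stood in the drawing?

A: The reactant `O=[C:5]1[O:2][CH2:3][C@H:9]1OC(F)(F)F` is a four-membered ring, and it gives `O=[C:5]=[O:2]`, carbon dioxide, along with the alkene `[CH2:3]=[CH:9]OC(F)(F)F`. C5 carries the carbonyl oxygen, O2 bridges C5 and C3, C3 is the methylene end, and C9 bears the trifluoromethoxy group.

B: Which bonds have to change?

A: C9-C5 and C3-O2 break in the same step. C9-C3 rises to a double bond, and O2-C5 rises to a double bond.

B: What did the forecaster make of the group on C9?

A: It reasoned that the oxygen on C9 could stabilise positive charge at that carbon. The three fluorines were expected to temper that help. The forecaster concluded that C9-C5 should be the longer of the two breaking bonds at the transition state, and that C3-O2 should stay the shorter one.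

B: And the look of the transition state?

A: The forecaster pictured a central transition state, with the breaking bonds and the new double bonds all partly changed.

B: How high did it go?

A: It argued that the pull toward carbon dioxide should help, and that the forbidden character of the fragmentation should still exact a price.

B: Now the geometry. Where does C9-C5 stand in the calculation?

A: The path starts with C9-C5 at 1.55 Å at the reactant end of the path, and the saddle point has C9-C5 at 1.86 Å at the transition state. The forecast of 2.20 Å for C9-C5 is 0.34 Å longer than the calculated value.

B: And C3-O2?

A: Here the path opens with C3-O2 at 1.46 Å at the reactant end of the path, and the optimised saddle point has C3-O2 at 2.04 Å at the transition state. The forecast of 1.90 Å for C3-O2 is 0.14 Å shorter than the calculated value and counts as a hit. But the guess that C9-C5 would be the longer of the two breaking bonds does not hold.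

B: Which motion belongs to that saddle point?

A: The structure has a single imaginary frequency of 957i cm-1. Of the stretching of the two breaking bonds in the imaginary mode, C9-C5 makes up 72%.

B: What do the bonds themselves look like there?

A: One convention comes with that question: charges are IAO charges and bond orders are Wiberg bond orders in the IAO basis, at B3LYP-D3(BJ)/def2-SVP. The saddle point shows a bond order of 0.47 for C9-C5 at the transition state and a bond order of 0.29 for C3-O2. Alongside them stand a bond order of 1.28 for C9-C3 and a bond order of 1.46 for O2-C5.

B: And as a share of the whole change?

A: C9-C5 has covered 47% of the way to its product bond order, and C3-O2 has covered 68% of the way to its product bond order. The two breaking bonds have made 58% of their change in bond order on average, and the saddle point carries a synchronicity of 0.82 at the transition state.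

B: What kind of transition state is this, then?

A: The blind forecast that the transition state would be central holds: the transition state is central. At the transition state, C9-C5 is less advanced than C3-O2. The path has a single stage.

B: What do the atoms of the departing carbon dioxide carry?

A: The path starts with O2 with a charge of -0.35 e at the reactant end of the path and reaches O2 with a charge of -0.47 e at the transition state. For the carbonyl carbon, the same two points give C5 with a charge of 0.51 e at the reactant end of the path and C5 with a charge of 0.59 e at the transition state.

B: That leaves the energy. How is it counted?

A: For the energies, barriers are counted from the reactant at its lowest located minimum; unless something else is named they are given in electronic energy, in the gas phase, at ωB97M-V/def2-TZVP//B3LYP-D3(BJ)/def2-SVP. Between the two sides stands a -16.4 kcal/mol reaction energy in electronic energy between the separate, relaxed molecules of the two sides at ωB97M-V/def2-TZVP//B3LYP-D3(BJ)/def2-SVP in the gas phase.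

B: And the climb to the saddle point?

A: The calculation gives a barrier of 47.6 kcal/mol in electronic energy above the reactant at its lowest located minimum at ωB97M-V/def2-TZVP//B3LYP-D3(BJ)/def2-SVP in the gas phase. The blind forecast of 42.0 kcal/mol for the barrier in electronic energy above the reactant at its lowest located minimum at ωB97M-V/def2-TZVP//B3LYP-D3(BJ)/def2-SVP in the gas phase lies 5.6 kcal/mol under the calculated value.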